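`CC(=O)[N-:7][N+:9](C)=[CH2:4].CC(=O)N[CH:8]=[CH2:2]`

What has to be made and broken at C4-C2, N7-C8, C4-N9 and C2-C8 in `CC(=O)[N-:7][N+:9](C)=[CH2:4].CC(=O)N[CH:8]=[CH2:2]>>CC(=O)N[C@H:8]1[N:7](C(C)=O)[N:9](C)[CH2:4][CH2:2]1`?

The step drawn here, read from left to right, is a 1,3-dipolar cycloaddition of an azomethine imine to an alkene.

Which molecules stand on the left? The azomethine imine is `[CH2:4]=[N+:9](C)[N-:7]C(C)=O`: a chain of C4, N9 and N7, with a double bond C4-N9, a formal positive charge on N9 and a formal negative charge on N7. The alkene is `[CH2:2]=[CH:8]NC(C)=O`, with its double bond C2-C8.

What sits at the reacting atoms? C4 and C2 are both methylene ends. N7 carries an acetyl group, and C8 carries the acetamido group through that group's nitrogen. N9, the middle atom of the azomethine imine, carries a methyl group.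

What stands on the right? One molecule, `CC(=O)N[C@@H:8]1[CH2:2][CH2:4][N:9](C)[N:7]1C(C)=O`, with a ring of five atoms: C8, N7, N9, C4 and C2.

Which bonds are new? Two bonds form. C4-C2 joins the methylene end of the azomethine imine to the methylene end of the alkene, and N7-C8 joins the acetylated nitrogen to the carbon that bears the acetamido group.

Which bonds are gone? As drawn, no bond breaks outright: C4-N9 drops to a single bond, and C2-C8 drops to a single bond. The formal charges on N7 and N9 are gone on the product side. C8 is a stereocentre in the product as drawn, with one configuration.

Throughout this class two molecules become one; for both reaction energies the reactant side's energy is taken off the product side's: a difference between the separate, relaxed molecules of the two sides; energies, geometries and harmonic frequencies alike come from B3LYP-D3(BJ)/def2-SVP, gas phase; each species counts as an ideal gas at 1 atm, 298.15 K. This step has an electronic reaction energy of -47.1 kcal/mol; in free energy it stands at -27.6 kcal/mol: a correction of +19.5 kcal/mol. By itself the entropy term is +15.6 kcal/mol: of two molecules' translation and rotation only one molecule's is left in the product; the rest of the correction, +3.9 kcal/mol, is zero-point energy and thermal enthalpy. Whatever the class, over 22,021 computed steps in which two molecules become one, the largest with 28 non-hydrogen atoms, the median of the corrections is +18.1 kcal/mol and four in five fall between +16.1 kcal/mol and +19.7 kcal/mol; for a step whose class is not counted, that gives: electronic reaction energy plus 18.1 kcal/mol, margin 2.0 kcal/mol. The margin is too narrow for some kinds of joining, though, whose correction is only about 15 kcal/mol. Counting this class alone, 238 steps give a median correction of +18.7 kcal/mol, four in five between +17.7 kcal/mol and +19.7 kcal/mol; the step told here stands inside that range. The finer rule puts the reaction energy in free energy of a further step of the class at its electronic reaction energy plus 18.7 kcal/mol, margin 1.0 kcal/mol (how far that range reaches from its median); neither margin says how accurate a reaction energy is at this level: each measures the spread of the correction. Worked on this step, the rule by the count of molecules gives -29.0 kcal/mol; computed: -27.6 kcal/mol; 1.4 kcal/mol apart, inside the count's margin of 2.0 kcal/mol. The class's rule yields -47.1 kcal/mol plus 18.7 kcal/mol, that is -28.4 kcal/mol, and leaves 0.8 kcal/mol to the computed -27.6 kcal/mol: inside the class's margin of 1.0 kcal/mol; the nearer estimate is the class's.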